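Student: How high is the barrier when `C=NC` and `CC(N)=O` join to give `CC(=O)CN(C)N`, and how far off was a forecast made from the drawings alone?

Let us begin with what the forecaster could see. It had the two reactants, the product, the list of bonds that change, and the method to be used. It had no number from the calculation. With labels the step reads `C[N:2]=[CH2:9].C[C:8](=O)[NH2:7]>>C[N:2]([CH2:9][C:8](C)=O)[NH2:7]`. Two new bonds appear between the drawings: C9-C8 forms and N2-N7 forms. One bond of the amide, C8-N7, breaks. The imine bond C9-N2 drops to a single bond. The four reacting atoms, C9, C8, N7 and N2, make up a ring of four at the saddle point. The carbonyl oxygen is double-bonded to C8 in the reactant and in the product alike, and no hydrogen changes its place.

Now the forecaster's reasoning. The forecaster reasoned that an exchange among four centres should be costly, because new bonds would have to form while old ones break inside a small ring with poorly aligned orbitals. It reasoned that the amide bond to be broken should be strengthened by delocalisation of the nitrogen lone pair into the carbonyl group, and that the imine pi bond would be given up as well. In return it expected only a carbon-carbon single bond and a nitrogen-nitrogen single bond, and it thought the second of these weak because of repulsion between the lone pairs of neighbouring nitrogens. The forecaster concluded that the product should lie above the reactants in energy and that the barrier should be large. The forecaster inferred that the transition state should be late, with both new bonds advanced and the amide bond mostly broken. For the distances it expected the forming carbon-carbon contact to be somewhat stretched beyond a finished bond, and it expected the same of the forming nitrogen-nitrogen contact.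

Next, what the calculation gives, geometry before energy. The saddle point shows 1.78 Å for C9-C8 and 1.93 Å for N2-N7 and 1.58 Å for C8-N7 at the transition state. A word on definitions comes before the bond orders: the bond orders are of Wiberg's kind, in the IAO basis and the charges are IAO charges, at B3LYP-D3(BJ)/def2-SVP on the data set's geometries. Around the ring the calculation gives a C9-C8 bond order of 0.61 at the transition state, an N2-N7 bond order of 0.50 and a C8-N7 bond order of 0.78. The former imine bond has a C9-N2 bond order of 1.22. On how far each bond has come: C9-C8 has made 64% of its change in bond order, and N2-N7 has made 50% of its change in bond order. For the amide bond, C8-N7 has made 36% of its change in bond order. On the new carbon-carbon bond and the amide bond: at the transition state, C9-C8 is further along than C8-N7. Over the whole set, the three forming and breaking bonds have made 50% of their change in bond order on average at the transition state. The charges in the ring are C8 with a charge of 0.41 e and N7 with a charge of -0.41 e, next to N2 with a charge of -0.12 e and C9 with a charge of -0.25 e.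

Your question was about energy, and that needs a convention: unless something else is named, an energy here is an electronic energy at B3LYP-D3/TZVP in the gas phase, and a barrier is counted from the separate reactants, each as the data set optimised it on its own. Bond orders and charges are ours, at B3LYP-D3(BJ)/def2-SVP on the geometries of the RGD1 data set; the energies are that set's own, at B3LYP-D3/TZVP; the set assigned the saddle point to this reaction with a trained classifier, and it reports no path followed from it at a DFT level. For the forward direction the calculation gives a 76.8 kcal/mol barrier in electronic energy at B3LYP-D3/TZVP in the gas phase (above the separate reactants, each as the data set optimised it on its own). Between the two sides it gives a reaction energy of 21.5 kcal/mol in electronic energy at B3LYP-D3/TZVP in the gas phase (between the molecules of the two sides, each as the data set optimised it on its own). For the way back it gives a reverse barrier of 55.3 kcal/mol in electronic energy at B3LYP-D3/TZVP in the gas phase (above the product as the data set optimised it on its own).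

Now the verdicts, item by item. On the height of the barrier: the blind forecast of 56.0 kcal/mol for the barrier in electronic energy at B3LYP-D3/TZVP in the gas phase (above the separate reactants, each as the data set optimised it on its own) came out 20.8 kcal/mol too low. On the position of the saddle point: the blind forecast that the transition state would be late does not hold: the saddle point is central. On the new carbon-carbon contact: the blind forecast of 2.05 Å for C9-C8 at the transition state came out 0.27 Å too long. On the new nitrogen-nitrogen contact: the forecast of 1.80 Å for N2-N7 came out 0.13 Å too short, which counts as a hit.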